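Start with the bond that forms and the bond that breaks, in the step you see here: `[Pd+:2](<-[OH:6][B-:4](O)(O)[c:5]1sccc1)([c:1]1cn(-c2cc(C(F)(F)F)ccc2)/c(=N\C(=O)OCC)s1)<-[P:3](C1CCCCC1)(C1CCCCC1)C1CCCCC1>>[Pd:2](<-[OH:6][B:4](O)O)([c:5]1sccc1)(<-[P:3](C1CCCCC1)(C1CCCCC1)C1CCCCC1)[c:1]1cn(-c2cccc(c2)C(F)(F)F)/c(s1)=N\C(OCC)=O`. Pd2-C5 forms and C5-B4 breaks. In kind, the step is a transmetalation from a bound boronate. What sits on palladium? Pd2 carries tricyclohexylphosphine through P3. Pd2 also holds C1 of a five-membered ring containing sulfur and nitrogen, and it holds O6 of a hydroxyl group. That ring nitrogen carries an aryl ring with a trifluoromethyl group, and the ring carbon between sulfur and nitrogen carries an exocyclic imine nitrogen with an ethoxycarbonyl group. And what sits on boron? B4 carries three hydroxyl groups, O6 among them, and the thienyl ring through C5. C5 already touches Pd2 at the start, though the drawing shows no bond between the two. The source of the energies and coordinates is a neural network potential named OrbMol v2.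

The forecaster saw only the drawing: a cationic metal held by a strongly donating phosphine, with much of the approach of the thienyl carbon already paid for. The thienyl ring was electron-rich at the carbon next to sulfur and the boronate carried negative charge, so the forecaster took C5 for a good nucleophile toward an electrophilic metal. That pointed to a low barrier, with most of the cost in stretching the carbon-boron bond and in crowding by the cyclohexyl groups. The forecaster placed the saddle point early to central, with the metal-carbon contact only slightly shortened and the carbon-boron bond only partly stretched. The forecaster also reasoned that the product removed the separation between cationic metal and anionic boron, leaving a neutral boric acid weakly held through O6. A strong metal-carbon bond replacing a weak boron-carbon bond, even with O6 holding on more weakly afterwards, promised clear exothermicity.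

Now hold that forecast against the calculation. Only this step of the coupling was computed, starting from the bound boronate. And what stands behind the calculation? The potential aims to copy ωB97M-V in def2-TZVPD. How tall is the barrier? The zero is the first minimum, with gas-phase electronic energy. You find a climb of 9.4 kcal/mol to the saddle point. The barrier belongs to a single starting conformer. On the barrier the forecaster offered 9.0 kcal/mol, which is 0.4 kcal/mol too low. And the overall energy? The end lies 6.6 kcal/mol below the start, which leaves a barrier of 16.0 kcal/mol for the way back. The guess for end minus start, -20.0 kcal/mol, ended up 13.4 kcal/mol too low.

What does the saddle point look like? At the saddle point the four atoms on Pd2 pair off, C5 across from P3 and O6 across from C1. The angle P3-Pd2-C5 runs from 174° at the transition state to 177° at the end. At the start the angle Pd2-C5-B4 is 87°, at the transition state 79°. What of the other bonds on the metal? Pd2-O6 is 2.10 Å at the start and 2.15 Å at the saddle. At the start Pd2-C1 is 1.98 Å, at the transition state 1.98 Å, at the end 1.97 Å. What becomes of boron? At the start the total of the angles between the oxygens at B4 is 330°, at the transition state 346°, at the end 360°. How far has the forming bond come? At the transition state Pd2-C5 comes to 2.10 Å; it is 2.33 Å at the start and 2.03 Å at the end. The forecast of 2.20 Å for the forming bond at the transition state ended up 0.10 Å too long. And the breaking bond? C5-B4 is 1.65 Å at the start and 2.06 Å at the saddle. The forecast of 1.90 Å for the breaking bond at the saddle point ended up 0.16 Å too short.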